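Look at the board with me and read the two sides slowly: `C[C@H:4]([C:5](C1CC1)=[O:2])[Si:9](C)(C)C>>C/[CH:4]=[C:5](/C1CC1)[O:2][Si:9](C)(C)C`. The forecaster's first thought on seeing them was that the silicon would have to walk across the carbon-carbon-oxygen frame and end up on the carbonyl oxygen. The step drawn here, read from left to right, is a 1,3-shift of a silyl group from carbon to oxygen. What can you read off the drawing? On the left, C4 carries a methyl group, a hydrogen and the trimethylsilyl group, and C5 is the ketone carbon with its cyclopropyl ring. On the right, Si9-O2 forms and Si9-C4 breaks, while C4-C5 rises to a double bond and C5-O2 drops to a single bond.

The forecaster pictured a cyclic transition state in which silicon would be bound weakly to both C4 and O2. It reasoned that silicon is large and would tolerate such an arrangement. What should pay for the shift? The forecaster reasoned that a silicon-carbon bond would be traded for a much stronger silicon-oxygen bond, so the step should run downhill. It judged that the methyl group on C4 and the cyclopropyl group on C5 should lower the barrier slightly. It reasoned as well that no lone pair beyond the carbonyl oxygen would assist the shift, and it guessed a figure for the barrier from these points.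

How far would the two silicon bonds stretch? The forecaster reasoned that the constraint of the cyclic geometry would stretch both of them appreciably. It expected Si9-C4 to be elongated past a normal length and Si9-O2 to stay beyond its final length, and it guessed a figure for each. And the look of the transition state? The forecaster reasoned that a downhill step should pull it toward the reactant side. It thought that the symmetric cyclic geometry should pull it back toward the middle. The forecaster concluded from these two pulls that the transition state would be central.

Now for the calculation, where energies are given in free energy (low modes after Grimme, 1 atm) at ωB97M-V/def2-TZVP//B3LYP-D3(BJ)/def2-SVP in the gas phase, unless something else is named, and a barrier is counted from the reactant at its lowest located minimum. How high is the climb? The calculation gives a 33.7 kcal/mol barrier in free energy (low modes after Grimme, 1 atm) above the reactant at its lowest located minimum at ωB97M-V/def2-TZVP//B3LYP-D3(BJ)/def2-SVP in the gas phase. The blind forecast of 30.0 kcal/mol for the barrier in free energy (low modes after Grimme, 1 atm) above the reactant at its lowest located minimum at ωB97M-V/def2-TZVP//B3LYP-D3(BJ)/def2-SVP in the gas phase came out 3.7 kcal/mol too low. As for the overall balance, you get a -9.1 kcal/mol reaction energy in free energy (low modes after Grimme, 1 atm) between the separate, relaxed molecules of the two sides at ωB97M-V/def2-TZVP//B3LYP-D3(BJ)/def2-SVP in the gas phase. What does the road between the two ends look like? The path runs in one stage.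

Let us walk along that road, taking the carbon side of silicon to begin with. You start with Si9-C4 at 1.93 Å at the reactant end of the path and move on to Si9-C4 at 2.33 Å at the transition state. The forecast of 2.35 Å for Si9-C4 came out 0.02 Å too long, which counts as a hit. Now cross to the oxygen side. The target there is Si9-O2 at 1.69 Å at the product end of the path, and the structure on the way to it has Si9-O2 at 1.98 Å at the transition state. The forecast of 2.05 Å for Si9-O2 came out 0.07 Å too long, which counts as a hit.

Lengths are one ruler, and you have a second one. From here on, by bond order is meant the Wiberg bond order in the IAO basis, by charge the IAO charge, at B3LYP-D3(BJ)/def2-SVP. What do the atoms do on the way up? Take the migrating atom: you start from 1.11 e on Si9 at the reactant end of the path and arrive at 1.20 e on Si9 at the transition state. The atom it is heading for goes from -0.46 e on O2 at the reactant end of the path to -0.55 e on O2 at the transition state. The carbon it is leaving goes from -0.40 e on C4 at the reactant end of the path to -0.36 e on C4 at the transition state.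

How far have the bonds come? The two bonds at silicon stand with Si9-O2 with a bond order of 0.39 and Si9-C4 with a bond order of 0.35. The carbon-carbon-oxygen frame shows C4-C5 with a bond order of 1.33 and C5-O2 with a bond order of 1.31. Put that on a scale from reactant to product, for each silicon bond in turn. Si9-O2 has made 51% of its change in bond order. Si9-C4 has made 57% of its change in bond order. The two forming and breaking bonds have made 54% of their change in bond order on average. The blind forecast that the transition state would be central holds: the transition state is central.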